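The opening thought on seeing `CC(C)/[N:3]=[CH:8]/[O:2][c:4]1ccccc1>>CC(C)[N:3]([CH:8]=[O:2])[c:4]1ccccc1` concerns the phenyl ring. The step drawn here, read from left to right, is a Chapman rearrangement. The ring is bonded through C4 to O2 on the left and through the same carbon to N3 on the right: C4-O2 breaks and C4-N3 forms. In the same step O2-C8 rises to a double bond and C8-N3 drops to a single bond. C8 carries one hydrogen on both sides and ends as the formyl carbon of the product. On the left, N3 bears the isopropyl group and C8; on the right, it carries the phenyl ring as a third substituent. O2 is bonded to C4 and C8 on the left and to C8 alone on the right. The phenyl ring carries no further substituent.

The forecaster pictured N3, C8, O2 and C4 as one small ring at the transition state. It reasoned that N3 would attack C4 while C4-O2 grew longer. The forecaster expected negative charge to build on the ring at that point. It reasoned that nothing on the unsubstituted ring would stabilize that charge. The forecaster judged the lone pair on N3 to be only moderately nucleophilic. The barrier should then be high and stand above what a room-temperature process needs.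

The forecaster expected both partial bonds to C4 to be long at the transition state. It reasoned that C4-O2 would be stretched to a value close to that of C4-N3. The forecaster argued that C4-O2 would be slightly shorter because the oxygen bond would still be partly intact and oxygen would be the smaller atom. The forecaster expected the step to release energy, and that should nudge the transition state toward the reactant side. The forecaster argued that the small ring would force the two partial bonds to be nearly equal. It concluded that the transition state would be central.

Energies come next: what follows is electronic energy at ωB97M-V/def2-TZVP on geometries from B3LYP-D3(BJ)/def2-SVP in the gas phase wherever nothing else is named, with each barrier counted from the reactant at its lowest located minimum. The path has a single stage. Across the step the calculation places a -18.8 kcal/mol reaction energy in electronic energy between the separate, relaxed molecules of the two sides at ωB97M-V/def2-TZVP//B3LYP-D3(BJ)/def2-SVP in the gas phase. The climb to the saddle point comes to a barrier of 45.1 kcal/mol in electronic energy above the reactant at its lowest located minimum at ωB97M-V/def2-TZVP//B3LYP-D3(BJ)/def2-SVP in the gas phase. The blind forecast of 40.0 kcal/mol for the barrier in electronic energy above the reactant at its lowest located minimum at ωB97M-V/def2-TZVP//B3LYP-D3(BJ)/def2-SVP in the gas phase lies 5.1 kcal/mol under the calculated value.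

Attention moves to the bond that the ring leaves. The optimised reactant has C4-O2 measuring 1.38 Å at the reactant end of the path, and the saddle point has C4-O2 measuring 1.78 Å at the transition state. For this bond, the forecast of 1.90 Å for C4-O2 is 0.12 Å longer than the calculated value and counts as a hit. The bond that the ring gains is read from the other end of the path. The product has C4-N3 measuring 1.43 Å at the product end of the path, and the saddle point has C4-N3 measuring 1.90 Å at the transition state. The forecast of 1.95 Å for C4-N3 is 0.05 Å longer than the calculated value and counts as a hit.

The electrons are the remaining question, and by bond order is meant the Wiberg bond order in the IAO basis, by charge the IAO charge, at B3LYP-D3(BJ)/def2-SVP. The atom that the ring leaves has -0.29 e on O2 at the reactant end of the path and then -0.40 e on O2 at the transition state. The atom that receives the ring has -0.34 e on N3 at the reactant end of the path and then -0.25 e on N3 at the transition state. The saddle point has C4-N3 with a bond order of 0.48 and C4-O2 with a bond order of 0.52. Around C8 it has O2-C8 with a bond order of 1.32 and C8-N3 with a bond order of 1.60. Measured from end to end of the path, C4-N3 stands at 49% of its change in bond order, and C4-O2 stands at 48% of its change in bond order. The two forming and breaking bonds have made 48% of their change in bond order on average, with a synchronicity of 0.99 at the transition state. On the position of the saddle point, the blind forecast that the transition state would be central holds: the saddle point is central.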